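I begin with the drawing: `C([CH:5]=[CH2:3])N(C(=O)c1cc(cnc1)N1C[C@H]2C[C@H](N2)C1)c1cc(cc([c:7]1)OC)OC>>c12[c:7](c(OC)cc(c1)OC)[CH2:3][CH:5]CN2C(c1cncc(c1)N1C[C@H]2C[C@@H](C1)N2)=O`. C7 carries the radical, in the aromatic ring. One neighbour of C7 bears a methoxy group. The other neighbour bears the amide nitrogen. That nitrogen carries the allyl group. C3 is the terminal carbon of that group, and C5 is the inner alkene carbon. The acyl group on nitrogen is a pyridine carbonyl bearing the bicyclic amine.

Which bonds change? C3-C7 forms. C3-C5 becomes a single bond. In the product C5 carries the radical. I commit to that reading.

In kind, the step is a closure of a six-membered ring by an aryl radical on an allyl group.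

What would one expect from the structures? The forecaster reasoned that an aryl radical would be very reactive. It argued that trading a pi bond for a sigma bond should release much energy, so the intrinsic barrier should be small. The forecaster thought the short tether would hinder the radical's reach to the far alkene carbon. It expected a further cost from rotating the allyl group into a folded arrangement. The transition state should be early, with the forming bond long. It judged that the ring constraint would tighten that bond somewhat.

Now the geometry. The reactant has C3-C5 measuring 1.32 Å at the reactant end. The transition state shows C3-C7 of length 2.37 Å at the transition state and C3-C5 measuring 1.34 Å in the transition structure. The product has C3-C7 at 1.51 Å at the end of the path and C3-C5 measuring 1.49 Å at the path's product end. The blind forecast of 2.32 Å for C3-C7 in the transition state came out 0.05 Å too short.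

How high is the climb? Behind the energies and structures stands a neural network potential, OrbMol v2. For the height, counting starts at the path's first minimum, in gas-phase free energy (low modes after Grimme, 298 K, 1 atm). The calculation shows a barrier of 3.5 kcal/mol. The blind forecast of 9.5 kcal/mol for the barrier turned out 6.0 kcal/mol too high. I close the step with its balance, a reaction energy of -41.9 kcal/mol between the two end minima. The path was traced from one initial conformer. The potential imitates ωB97M-V/def2-TZVPD.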